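`COC[C:7]1=[CH:6][CH:5]=[CH:4][C@:2]1(C)[CH:1]=O`

Let us start with what we can read off the drawing. C2 is the one saturated carbon of the five-membered ring, and it bears a methyl group and a formyl group whose carbon is C1. On one side of C2 stands C4 with its hydrogen; on the other stands C7 with the methoxymethyl group. We write the step out in full: `COC[C:7]1=[CH:6][CH:5]=[CH:4][C@:2]1(C)[CH:1]=O>>COC[C:7]1=[C:2](C)[C@@H:4]([CH:1]=O)[CH:5]=[CH:6]1`.

Now we follow the labels across the arrow. C1-C4 forms and C1-C2 breaks. C2-C7 rises to a double bond, C5-C6 rises to a double bond, C4-C5 drops to a single bond and C6-C7 drops to a single bond. So the formyl group ends up on C4, and C2 keeps its methyl group as a member of the new diene.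

As drawn, from left to right, this step is a [1,5]-sigmatropic shift of an acyl group around a cyclopentadiene ring.

From the structures one would expect the formyl group to migrate readily. The forecaster reasoned that the carbonyl carbon could accept electron density from the diene at the transition state. The forecaster pictured that carbon bridged between C2 and C4. The carbonyl oxygen should help to stabilise the charge that builds up. The five-membered ring should keep C2 and C4 close together, and that should keep the geometric cost small.

Where the step leads is a separate question. The forecaster reasoned that the reactant would suffer from its quaternary carbon bearing methyl and formyl. It argued that the methyl group would gain from ending up on a double-bond carbon in conjugation with the diene. Methyl and methoxymethyl on adjacent diene carbons should cost a little, but the forecaster judged that the net effect would favour the product.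

Now we turn to the calculation. The level is ωB97M-V/def2-TZVP//B3LYP-D3(BJ)/def2-SVP in the gas phase, the energies are given in electronic energy and a barrier is counted from the reactant at its lowest located minimum, unless something else is named.

How high is the climb? The calculation gives a 15.6 kcal/mol barrier at ωB97M-V/def2-TZVP//B3LYP-D3(BJ)/def2-SVP in the gas phase, in electronic energy, above the reactant at its lowest located minimum. On the height of that climb, the blind forecast of 22.0 kcal/mol for the barrier in electronic energy above the reactant at its lowest located minimum at ωB97M-V/def2-TZVP//B3LYP-D3(BJ)/def2-SVP in the gas phase came out 6.4 kcal/mol too high.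

Where else can the count start? The path has a minimum of its own at the reactant end. There we have a 15.6 kcal/mol barrier at ωB97M-V/def2-TZVP//B3LYP-D3(BJ)/def2-SVP in the gas phase, in electronic energy, above the minimum at the reactant end of the path.

What happens when we keep the structures and change the level? One set of structures, the saddle point and the minima on both sides as optimised at B3LYP-D3(BJ)/def2-SVP, gives a barrier in electronic energy above the reactant at its lowest located minimum in the gas phase of 14.7 kcal/mol at B3LYP-D3(BJ)/def2-SVP, 13.7 kcal/mol at B3LYP/6-31G(d), 14.2 kcal/mol at M06-2X/6-311+G(d,p), 15.4 kcal/mol at ωB97X-D/def2-SVP and 15.6 kcal/mol at ωB97M-V/def2-TZVP. Two shifts are worth writing on the board. Going from B3LYP-D3(BJ)/def2-SVP to M06-2X/6-311+G(d,p)//B3LYP-D3(BJ)/def2-SVP, in electronic energy in the gas phase, moves the barrier, counted from the reactant at its lowest located minimum, by 0.5 kcal/mol: the two values count as about the same. Going from B3LYP-D3(BJ)/def2-SVP to ωB97X-D/def2-SVP//B3LYP-D3(BJ)/def2-SVP, in electronic energy in the gas phase, moves the barrier, counted from the reactant at its lowest located minimum, by 0.7 kcal/mol: the two values count as about the same.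

That leaves the far side of the saddle point. The step ends on a 0.7 kcal/mol reaction energy at ωB97M-V/def2-TZVP//B3LYP-D3(BJ)/def2-SVP in the gas phase, in electronic energy, between the minima at the two ends of the path. We also write down a 0.4 kcal/mol reaction energy at B3LYP-D3(BJ)/def2-SVP in the gas phase, in electronic energy, between the minima at the two ends of the path. Next comes a -0.4 kcal/mol reaction energy at ωB97M-V/def2-TZVP//B3LYP-D3(BJ)/def2-SVP in the gas phase, in electronic energy, between the reactant and the product, each at its lowest located minimum. The blind forecast of -4.0 kcal/mol for the reaction energy in electronic energy between the reactant and the product, each at its lowest located minimum at ωB97M-V/def2-TZVP//B3LYP-D3(BJ)/def2-SVP in the gas phase came out 3.6 kcal/mol too low.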